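`[H]/N=[C:1](/C)[NH:6][C:7](=O)[OH:8]`

Read from the drawing, C1 carries a methyl group and an imine nitrogen with its hydrogen, N6 carries one hydrogen, C7 carries a carbonyl oxygen, and O8 carries one hydrogen: `[H]/N=[C:1](/C)[NH:6][C:7](=O)[OH:8]>>[H]/N=[C:1](/C)[OH:8].O=[C:7]=[NH:6]`. What changes in this step is this: a carbon-oxygen bond forms, a carbon-nitrogen bond breaks, a carbon-oxygen bond breaks and a carbon-nitrogen single bond becomes a double bond; the class of this step holds steps that start from one molecule, taken from two public data sets and computed anew, that share one pattern of such changes with it. For the class it counts which bonds change and which of them share an atom, nothing else in the molecule; no member has more than 10 non-hydrogen atoms.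

The reactant `[H]/N=[C:1](/C)[NH:6][C:7](=O)[OH:8]` is one open-chain molecule with two units joined through N6: an amidine unit built on C1 and a carbamic acid unit built on C7. N6 is the shared atom, single-bonded to both C1 and C7, and O8 stands as a hydroxyl group on C7. The path from O8 to C1 as drawn runs through C7 and N6. C1-O8 forms, joining the hydroxyl oxygen to the amidine carbon. In the same step N6-C1 breaks and C7-O8 breaks, and N6-C7 rises to a double bond. At the saddle point the four reacting atoms C1, N6, C7 and O8 make up a ring of four atoms. Two molecules result. In `[H]/N=[C:1](/C)[OH:8]`, an imidic acid, C1 bears the hydroxyl oxygen O8 in the place of N6; in `[NH:6]=[C:7]=O`, isocyanic acid, C7 bears two double bonds, one to N6 and one to its carbonyl oxygen.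

Both barriers count from the minimum at the reactant end of the path, at B3LYP-D3(BJ)/def2-SVP, with geometries and harmonic frequencies of that level, as an ideal gas at 298.15 K and 1 atm; in this class one molecule passes through the saddle point. A free energy of activation holds more than the electronic barrier: the changes in zero-point energy and thermal enthalpy, and the entropy change times minus the temperature. This step has an electronic barrier of 68.9 kcal/mol; in free energy it stands at 65.3 kcal/mol: a correction of -3.6 kcal/mol. The entropy term alone comes to -0.1 kcal/mol: a single molecule keeps its translation and nearly all its rotation on the way to the saddle point. 134 steps of the class are counted: their median correction is -2.9 kcal/mol, and four of five run from -4.4 kcal/mol to -1.5 kcal/mol; this step's correction lies inside that range. On a further step of the class take 2.9 kcal/mol off the electronic barrier and keep a margin of 1.5 kcal/mol: that held in at least four of five counted steps. Tried on this step: 68.9 kcal/mol with 2.9 kcal/mol taken off comes to 66.0 kcal/mol; the calculation gives 65.3 kcal/mol: 0.7 kcal/mol off, inside the margin.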